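Student: How high is the barrier of this step, and is it really one number?

Tutor: Begin with the bonds that `C[CH:3]=[N+:9]=[N-:1].CC(C)(C)[C:7]#[C:4]C>>CC(C)(C)[C:7]1=[C:4](C)[C@@H:3](C)[N:9]=[N:1]1` asks for. C3-C4 forms, and N1-C7 forms. C3-N9 drops to a single bond. C4-C7 is drawn triple on the left and double on the right. Now read the atoms. C3 is the carbon end of the diazo unit and carries a methyl group and a hydrogen. N1 is the terminal nitrogen, with a formal negative charge, and N9 is the central nitrogen, with a formal positive charge. On the alkyne, C4 carries a methyl group and C7 a tert-butyl group. The atoms C3, C4, C7, N1 and N9 end up in a ring of five, and the product as drawn has no formal charges.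

The step drawn here, read from left to right, is a 1,3-dipolar cycloaddition of a diazo compound to an alkyne.

Three questions are open. How high does the saddle point stand above the two partners held in their complex? Does that height move when the method changes on the same structures? Does it move when a solvent model surrounds them?

A height needs a convention. Unless something else is named, an energy here is an electronic energy at ωB97M-V/def2-TZVP on geometries from B3LYP-D3(BJ)/def2-SVP in the gas phase and a barrier is counted from the complex of the two partners. Under that convention, the calculation gives a 21.1 kcal/mol barrier at ωB97M-V/def2-TZVP//B3LYP-D3(BJ)/def2-SVP in the gas phase, in electronic energy, above the complex of the two partners.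

Now keep the structures and vary only the method. Level after level on the same structures (the saddle point and the minima on both sides, from B3LYP-D3(BJ)/def2-SVP), the barrier in electronic energy above the complex of the two partners in the gas phase reads 19.4 kcal/mol at B3LYP-D3(BJ)/def2-SVP, 18.2 kcal/mol at B3LYP-D3(BJ)/6-31G(d), 20.3 kcal/mol at B3LYP-D3(BJ)/def2-TZVP, 22.2 kcal/mol at ωB97X-D/def2-SVP and 21.1 kcal/mol at ωB97M-V/def2-TZVP. Each shift below starts from the level that supplied the geometries. Keep the functional and change the basis set: from B3LYP-D3(BJ)/def2-SVP to B3LYP-D3(BJ)/6-31G(d)//B3LYP-D3(BJ)/def2-SVP the barrier, counted from the complex of the two partners, falls by 1.2 kcal/mol; both barriers are in electronic energy in the gas phase. With another basis set, from B3LYP-D3(BJ)/def2-SVP to B3LYP-D3(BJ)/def2-TZVP//B3LYP-D3(BJ)/def2-SVP the barrier, counted from the complex of the two partners, moves by 0.9 kcal/mol: the two values count as about the same; both barriers are in electronic energy in the gas phase. Now keep the basis set and change the functional: from B3LYP-D3(BJ)/def2-SVP to ωB97X-D/def2-SVP//B3LYP-D3(BJ)/def2-SVP the barrier, counted from the complex of the two partners, rises by 2.8 kcal/mol; both barriers are in electronic energy in the gas phase.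

Last comes the surrounding medium, with four models for two solvents. The barrier, counted from the complex of the two partners, moves by 0.7 kcal/mol on the way from the gas phase into a conductor-like polarizable continuum model of acetonitrile, at B3LYP-D3(BJ)/def2-SVP, in electronic energy: the two values count as about the same. With the second model of that solvent, the barrier, counted from the complex of the two partners, moves by 0.6 kcal/mol on the way from the gas phase into the SMD (solvation model based on density) continuum model of acetonitrile, at B3LYP-D3(BJ)/def2-SVP, in electronic energy: the two values count as about the same. Turning to the other solvent, the barrier, counted from the complex of the two partners, moves by 0.4 kcal/mol on the way from the gas phase into a conductor-like polarizable continuum model of toluene, at B3LYP-D3(BJ)/def2-SVP, in electronic energy: the two values count as about the same. With its second model, the barrier, counted from the complex of the two partners, moves by 0.3 kcal/mol on the way from the gas phase into the SMD (solvation model based on density) continuum model of toluene, at B3LYP-D3(BJ)/def2-SVP, in electronic energy: the two values count as about the same.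

Where does the step lead? This step has a -48.0 kcal/mol reaction energy at B3LYP-D3(BJ)/def2-SVP in the gas phase, in electronic energy, between the minima at the two ends of the path. It has a -52.7 kcal/mol reaction energy at ωB97M-V/def2-TZVP//B3LYP-D3(BJ)/def2-SVP in the gas phase, in electronic energy, between the minima at the two ends of the path.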